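`F/[CH:9]=[CH:8]/[CH:2]=[CH2:1].CC(C)[CH:3]=[O:6]`

Six atoms carry every change in this step: C1, C2, C8 and C9 of the diene `C=C/C=C/F`, and C3 and O6 of the aldehyde `CC(C)C=O`. At the saddle point these reacting atoms form a ring of six, in the endo arrangement. What has to happen inside it can be read from the drawn structures `F/[CH:9]=[CH:8]/[CH:2]=[CH2:1].CC(C)[CH:3]=[O:6]>>CC(C)[C@@H:3]1[CH2:1][CH:2]=[CH:8][C@H:9](F)[O:6]1`. C1-C3 forms and C9-O6 forms. C1-C2 drops to a single bond, C8-C9 drops to a single bond, and C3-O6 drops to a single bond, while C2-C8 rises to a double bond. The fluorine stays on C9 and the isopropyl group stays on C3. The product `CC(C)[C@@H]1CC=C[C@H](F)O1` is a ring holding one oxygen, with both substituted carbons joined to that oxygen.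

So much for the bookkeeping. How high is the barrier, and how much of the answer depends on who is asked? Before any energy can be quoted, it has to be clear what sort of energy it is and from where it is counted. The convention is this: unless something else is named, an energy here is an electronic energy at B3LYP-D3(BJ)/def2-SVP in the gas phase, and a barrier is counted from the separated molecules. The saddle point and the minima on both sides were optimised at B3LYP-D3(BJ)/def2-SVP; every other level named below is a single point on those structures.

What does the geometry's own level say about the climb? The calculation finds a barrier in electronic energy above the separated molecules at B3LYP-D3(BJ)/def2-SVP in the gas phase that comes to 18.3 kcal/mol. And what is released once both new bonds are made? The same treatment yields a reaction energy in electronic energy between the separate, relaxed molecules of the two sides at B3LYP-D3(BJ)/def2-SVP in the gas phase that comes to -32.9 kcal/mol.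

One number at one level is a thin basis for belief. What comes of the same functional without its added term? Here going from B3LYP-D3(BJ)/def2-SVP to B3LYP/def2-SVP//B3LYP-D3(BJ)/def2-SVP, in electronic energy in the gas phase, raises the barrier, counted from the separated molecules, by 8.2 kcal/mol. The result is a barrier in electronic energy above the separated molecules at B3LYP/def2-SVP//B3LYP-D3(BJ)/def2-SVP in the gas phase that comes to 26.5 kcal/mol. Beside it stands a reaction energy in electronic energy between the separate, relaxed molecules of the two sides at B3LYP/def2-SVP//B3LYP-D3(BJ)/def2-SVP in the gas phase that comes to -25.3 kcal/mol.

What does a different functional with a different basis set make of the same structures? In this case going from B3LYP-D3(BJ)/def2-SVP to M06-2X/6-311+G(d,p)//B3LYP-D3(BJ)/def2-SVP, in electronic energy in the gas phase, raises the barrier, counted from the separated molecules, by 3.5 kcal/mol. That leaves a barrier in electronic energy above the separated molecules at M06-2X/6-311+G(d,p)//B3LYP-D3(BJ)/def2-SVP in the gas phase that comes to 21.8 kcal/mol. For the whole step this level has a reaction energy in electronic energy between the separate, relaxed molecules of the two sides at M06-2X/6-311+G(d,p)//B3LYP-D3(BJ)/def2-SVP in the gas phase that comes to -34.9 kcal/mol.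

One level remains to be asked. Its answer for the whole step is a reaction energy in electronic energy between the separate, relaxed molecules of the two sides at ωB97M-V/def2-TZVP//B3LYP-D3(BJ)/def2-SVP in the gas phase that comes to -33.9 kcal/mol. For the climb, going from B3LYP-D3(BJ)/def2-SVP to ωB97M-V/def2-TZVP//B3LYP-D3(BJ)/def2-SVP, in electronic energy in the gas phase, raises the barrier, counted from the separated molecules, by 4.6 kcal/mol. The saddle point then carries a barrier in electronic energy above the separated molecules at ωB97M-V/def2-TZVP//B3LYP-D3(BJ)/def2-SVP in the gas phase that comes to 22.9 kcal/mol.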